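`CC(C)C[C:7]#[C:1][C:8](C)(C)[O:3][S:2]C`

Bonds to make and break, by label: C7-S2 and C8-O3, in `CC(C)C[C:7]#[C:1][C:8](C)(C)[O:3][S:2]C>>CC(C)C[C:7]([S@:2](C)=[O:3])=[C:1]=[C:8](C)C`. The step drawn here, read from left to right, is a [2,3]-sigmatropic rearrangement of a propargylic sulfenate to an allenyl sulfoxide. On the left stands the sulfenate `C[S:2][O:3][C:8](C)(C)[C:1]#[C:7]CC(C)C`. Its sulfur, S2, carries a methyl group and a single bond to O3, and O3 is bonded to C8. C8 carries two methyl groups and is bonded to C1, one end of the triple bond C7-C1. C7, the other alkyne carbon, bears an isobutyl chain. On the right stands the allenyl sulfoxide `C[C:8](C)=[C:1]=[C:7](CC(C)C)[S@:2](C)=[O:3]`. Its allene runs C7, C1, C8, with C8 as the dimethyl end and C7 as the end that bears S2. S2 is the sulfoxide sulfur, a stereocentre drawn in one configuration, with O3 and a methyl group on it. New on the product side is C7-S2; gone is C8-O3. C1-C8 rises to a double bond. O3-S2 rises to a double bond. C7-C1, triple on the left, is a double bond on the right. At the transition state the reacting atoms form a ring of five atoms. By reaction energy is meant the difference between the reactant and the product, each at its lowest located minimum; electronic energies in the gas phase are used throughout; both levels are run on one set of geometries, from B3LYP-D3(BJ)/def2-SVP. For this step the calculation gives a reaction energy of 7.1 kcal/mol at B3LYP-D3(BJ)/def2-SVP and of 0.8 kcal/mol at ωB97M-V/def2-TZVP, a shift of -6.3 kcal/mol. In this class, with 138 steps counted, the shift has its median at -7.8 kcal/mol; -9.1 kcal/mol to -6.7 kcal/mol holds eight of ten; this step, one of those counted, lies over that span. For a further step in this class, its reaction energy at B3LYP-D3(BJ)/def2-SVP less 7.8 kcal/mol stands for the one at ωB97M-V/def2-TZVP; 1.3 kcal/mol is the margin, that span's farthest reach from its median; such a margin covers the move from one level to the other and says nothing of the error left at the second. This step by the rule: 7.1 kcal/mol less 7.8 kcal/mol comes to -0.7 kcal/mol, where ωB97M-V/def2-TZVP gives 0.8 kcal/mol, a gap of 1.5 kcal/mol, outside the margin; without the median shift the two values lie 6.3 kcal/mol apart.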